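`COC(=O)[C@@H]1C[C@@H:3]2[CH:1]=[CH:8][C@@:4]1(C(=O)OC)[C:2](=O)[O:5]2`

C4 is a carbon with four carbon neighbours: the carbon of an ester group, the ring carbonyl carbon C2, the alkene carbon C8, and a ring carbon that bears the second ester group. C3 is a ring carbon with one hydrogen, and it is bonded to the ring oxygen O5, to the alkene carbon C1 and to a methylene group. C1 and C8 are joined by the double bond. C2 and O5 are joined as well, and they form a bridge between C3 and C4, with the carbonyl oxygen on C2. A second bridge between the same two atoms runs through the methylene group and the ester-bearing carbon.

The step as drawn is `COC(=O)[C@@H]1C[C@@H:3]2[CH:1]=[CH:8][C@@:4]1(C(=O)OC)[C:2](=O)[O:5]2>>COC(=O)[C@@H]1C[CH:3]=[CH:1][CH:8]=[C:4]1C(=O)OC.O=[C:2]=[O:5]`. The step drawn here, read from left to right, is a retro-Diels-Alder loss of carbon dioxide from the bicyclic adduct of a 2-pyrone and an alkene.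

Two bonds break, C4-C2 and C3-O5. The atoms C2 and O5 leave with the carbonyl oxygen as `O=[C:2]=[O:5]`, and O5-C2 rises to a double bond. In the remaining carbon skeleton, C1-C3 and C4-C8 each rise to a double bond, while C8-C1 drops to a single bond. What stays behind is the six-membered ring `COC(=O)C1=CC=CC[C@H]1C(=O)OC`, with both ester groups still in place.

Energies and bond orders come next. Energies are given in electronic energy at B3LYP-D3(BJ)/def2-SVP in the gas phase, unless something else is named, and a barrier is counted from the minimum at the reactant end of the path. Further, by bond order is meant the Wiberg bond order in the IAO basis.

Two bonds have to go, and they share no atom. Do C4-C2 and C3-O5 change together or one after the other? Along the path C4-C2 lags behind C3-O5. The path has a single stage.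

On the climb, the atoms to watch are C3 and O5, and C4 and C2: at 23% of the stretch of the path in which the bonds change the electronic energy at B3LYP-D3(BJ)/def2-SVP in the gas phase is 18.8 kcal/mol above the minimum at the reactant end of the path, with C4-C2 at 1.63 Å (bond order 0.82), C3-O5 at 1.86 Å (0.63).

How high is the summit of this path? The calculation gives a 28.7 kcal/mol barrier in electronic energy above the minimum at the reactant end of the path at B3LYP-D3(BJ)/def2-SVP in the gas phase. Beside it stands a 35.6 kcal/mol barrier in electronic energy above the minimum at the reactant end of the path at ωB97M-V/def2-TZVP//B3LYP-D3(BJ)/def2-SVP in the gas phase.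

Where on the path does the transition state lie? The transition state lies at 51% of the stretch of the path in which the bonds change. How far have the bond changes come there? Judged by how far the bond changes have come at the transition state, 55% on average (under 40% early, over 60% late), the transition state is central; the per cent of the stretch says where it lies on the way, which is another measure. The labels to look at in that structure are again C4-C2 and C3-O5: at 51% of the stretch of the path in which the bonds change the electronic energy at B3LYP-D3(BJ)/def2-SVP in the gas phase is 28.7 kcal/mol above the minimum at the reactant end of the path, with C4-C2 at 1.86 Å (bond order 0.53), C3-O5 at 2.12 Å (0.29).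

At 51% of that stretch the path is not yet at its end: the energy there lies 41.8 kcal/mol above the minimum at the product end of the path. For the whole step, the calculation finds a reaction energy in electronic energy between the minima at the two ends of the path at B3LYP-D3(BJ)/def2-SVP in the gas phase that comes to -13.1 kcal/mol.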